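How far apart are the barriers of this step in two kinds of calculation, and what do I allow for on a next step of its class: `O=C[CH2:9][CH3:2].N=[C:3]=[NH:8]>>O=C[CH:9]=[CH2:2].[H]/N=[CH:3]/[NH2:8]`?

Two bonds have to form, C3-H9 and N8-H2, and two have to break, H9-C9 and H2-C2. This step is classed by the bonds that change in it: a carbon-hydrogen bond forms, a hydrogen-nitrogen bond forms, two carbon-hydrogen bonds break, a carbon-carbon single bond becomes a double bond and a carbon-nitrogen double bond becomes a single bond; the other members are steps that start from two molecules, taken from a public data set and computed anew, that share this pattern. For the class it counts which bonds change and which of them share an atom, nothing else in the molecules; no member has more than 9 non-hydrogen atoms.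

The aldehyde partner is propanal: C9 is the methylene carbon of its chain, bonded to the carbonyl carbon, and C2 is the methyl carbon at the end of the chain. H9 is one of the two hydrogens on C9, and H2 is one of the three on C2. The other partner is carbodiimide, a chain of three heavy atoms with C3 in the middle, double-bonded to N8 on one side and to a second nitrogen on the other. C3 carries no hydrogen, and each nitrogen carries one. At the saddle point the reacting atoms form a ring of six atoms: C3, H9, C9, C2, H2 and N8. C9-C2 rises to a double bond in propenal, and N8-C3 drops to a single bond in formamidine, where C3 now bears the former H9 and N8 bears the former H2 beside its own hydrogen.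

Electronic energies in the gas phase, barriers from the separated molecules; both levels on geometries from B3LYP-D3(BJ)/def2-SVP. This step's barrier is 57.3 kcal/mol at B3LYP/def2-SVP and 53.1 kcal/mol at B3LYP-D3(BJ)/def2-SVP: it moves by -4.2 kcal/mol. For that change the class's median is -5.8 kcal/mol over 54 steps computed alike; eight of ten lie between -6.6 kcal/mol and -4.8 kcal/mol; this step lies over the upper end of that span. The barrier at B3LYP-D3(BJ)/def2-SVP of a next step computed alike is estimated by its barrier at B3LYP/def2-SVP with the class's median added, give or take 1.0 kcal/mol: in the class itself that held for eight of ten or more of the steps. This step's own barriers, 57.3 kcal/mol at B3LYP/def2-SVP and 53.1 kcal/mol at B3LYP-D3(BJ)/def2-SVP, differ by 4.2 kcal/mol; the class's median added gives a sum of 51.5 kcal/mol, 1.6 kcal/mol away: outside the allowance. This step is one of the 54 steps counted.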